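As drawn, the reactant `C/[C:8](=[CH:6]\N)[C:1](C)(C)[OH:4]` carries a hydroxyl group, O4, on the carbon C1, which also bears two methyl groups. C1 is joined by a single bond to C8, and C8 bears one methyl group and is doubly bonded to C6. C6 in turn holds a hydrogen and the amino group. The labelled form is `C/[C:8](=[CH:6]\N)[C:1](C)(C)[OH:4]`. In the product `C[C:1](C)=[C:8](C)[CH:6](N)[OH:4]` the hydroxyl group stands on C6, next to the amino group, and the double bond lies between C1 and C8.

Reading one structure against the other gives the list of changes. C1-O4 breaks and C6-O4 forms, so the hydroxyl group passes from one end of the three-carbon unit to the other end. C8-C6 drops to a single bond, and C1-C8 rises to a double bond. The four reacting atoms are O4, C1, C8 and C6, and at the saddle point they form a ring of four atoms.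

The saddle point and the minima on both sides of it were optimised at B3LYP-D3(BJ)/def2-SVP in the gas phase; every other level enters as a single point on those geometries. What remains open can be put as questions. How high is the barrier of this hydroxyl shift? By how much does the number differ when another level is applied to the same stationary points? What does the dispersion term contribute at the geometry's own level?

A convention comes before any of this: energies are given in electronic energy at B3LYP-D3(BJ)/def2-SVP in the gas phase, unless something else is named, and a barrier is counted from the minimum at the reactant end of the path.

The dispersion term is taken up at the start: at B3LYP-D3(BJ)/def2-SVP, in electronic energy, the D3(BJ) dispersion term moves the barrier, counted from the minimum at the reactant end of the path, by 0.7 kcal/mol, which counts as about the same. Next comes the change of both functional and basis set, and here going from B3LYP-D3(BJ)/def2-SVP to M06-2X/def2-TZVP//B3LYP-D3(BJ)/def2-SVP, in electronic energy in the gas phase, raises the barrier, counted from the minimum at the reactant end of the path, by 3.2 kcal/mol. For the remaining level, going from B3LYP-D3(BJ)/def2-SVP to ωB97M-V/def2-TZVP//B3LYP-D3(BJ)/def2-SVP, in electronic energy in the gas phase, moves the barrier, counted from the minimum at the reactant end of the path, by 0.9 kcal/mol, which counts as about the same. These shifts concern this one saddle point and these levels; nothing beyond that is claimed.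

With the shifts stated, the barriers themselves can be set out for the migration of O4 from C1 to C6: the barrier in electronic energy above the minimum at the reactant end of the path in the gas phase, always with the saddle point and the minima on both sides as optimised at B3LYP-D3(BJ)/def2-SVP, comes to 57.0 kcal/mol at B3LYP-D3(BJ)/def2-SVP, 57.8 kcal/mol at B3LYP/def2-SVP, 60.2 kcal/mol at M06-2X/def2-TZVP and 56.2 kcal/mol at ωB97M-V/def2-TZVP.

The reaction energies belong to a separate question, namely where the product minimum lies relative to the reactant minimum. At the geometry's own level the computed result is a 4.0 kcal/mol reaction energy in electronic energy between the minima at the two ends of the path at B3LYP-D3(BJ)/def2-SVP in the gas phase. With the dispersion term left out, the same pair of minima yields a 3.6 kcal/mol reaction energy in electronic energy between the minima at the two ends of the path at B3LYP/def2-SVP//B3LYP-D3(BJ)/def2-SVP in the gas phase. The third level returns a 3.6 kcal/mol reaction energy in electronic energy between the minima at the two ends of the path at M06-2X/def2-TZVP//B3LYP-D3(BJ)/def2-SVP in the gas phase. The last of the four levels assigns to this pair of minima a 3.2 kcal/mol reaction energy in electronic energy between the minima at the two ends of the path at ωB97M-V/def2-TZVP//B3LYP-D3(BJ)/def2-SVP in the gas phase.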